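`CC/[CH:8]=[N+:4](/C)[CH2-:1].c1cc([C:2]#[CH:5])ccn1>>CC[C@H:8]1[N:4](C)[CH2:1][CH:5]=[C:2]1c1ccncc1`

`CC/[CH:8]=[N+:4](/C)[CH2-:1].N#CC[C:2]#[CH:5]>>CC[C@@H:8]1[N:4](C)[CH2:1][CH:5]=[C:2]1CC#N`

One class holds both reactions shown: taken from left to right as drawn, either one is a 1,3-dipolar cycloaddition of an azomethine ylide to an alkyne.

Notes to self. Same in both: the left-hand side holds the identical azomethine ylide, with an ethyl group on C8, a methyl group on N4 and C1 as the methylene end. Its partner is a terminal alkyne, C2 triply bonded to C5, with hydrogen on C5. The 4-pyridyl member and the cyanomethyl member each have two separate molecules on the left and one molecule on the right. That product contains a five-membered ring of C8, N4, C1, C5 and C2. New on the right, in both: C8-C2 and C1-C5, the two bonds that close the ring. No bond is cut outright. C8-N4, double on the left, drops to a single bond, and C2-C5, triple on the left, is a double bond on the right. The formal charges, plus on N4 and minus on C1, are gone on the right. One group is changed. In the 4-pyridyl member it is a pyridine ring, joined through the ring carbon opposite its nitrogen. In the cyanomethyl member it is a methylene carrying a cyano group. On the left it sits on C2, one of the alkyne carbons. On the right it sits on that same C2, now a ring atom bonded to C8 and doubly bonded to C5.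

Both reaction energies are defined alike: the difference between the separate, relaxed molecules of the two sides, with the left-hand side subtracted; reactants and products keep the structures optimised at B3LYP-D3(BJ)/def2-SVP, at whichever level their energy is computed; gas phase and electronic energy are common to the four reaction energies; which member has the lower, that is the more negative, reaction energy is said only for differences above 1.0 kcal/mol.

The reaction energies at M06-2X/def2-TZVP are -82.3 kcal/mol (the 4-pyridyl member) and -85.6 kcal/mol (the cyanomethyl member); the difference comes to 3.3 kcal/mol, and the lower value belongs to the cyanomethyl member.

The 4-pyridyl member has a reaction energy of -87.6 kcal/mol at ωB97M-V/def2-TZVP, the cyanomethyl member one of -90.5 kcal/mol: the cyanomethyl member is lower in reaction energy by 2.9 kcal/mol.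

The difference, the cyanomethyl member's reaction energy less the 4-pyridyl member's, is itself a reaction energy: that of a formal exchange, the cyanomethyl member's reaction run forwards and the 4-pyridyl member's run backwards.

The 4-pyridyl member's reaction energy shifts by -5.3 kcal/mol between M06-2X/def2-TZVP and ωB97M-V/def2-TZVP; the cyanomethyl member's shifts by -4.9 kcal/mol; with its sign, the difference is -3.3 kcal/mol before and -2.9 kcal/mol after the change, 0.4 kcal/mol apart.

For this class the count runs over 545 pairs, which draw on 374 reactions: by size, reaction energies shift by 5.4 kcal/mol in the median and differences change by 0.3 kcal/mol; eight in ten differences change by no more than 0.9 kcal/mol; for the 467 pairs that can be ranked at M06-2X/def2-TZVP, the ranking at ωB97M-V/def2-TZVP is the same in 461, reversed in none and too close to call in 6; this pair is part of that count.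

For one more pair from the class, no correction is applied: the difference at M06-2X/def2-TZVP is taken over at ωB97M-V/def2-TZVP, and eight times out of ten that misses by 0.9 kcal/mol or less; in 461 of the 467 ranked pairs the lower member stays the same; the 0.3 kcal/mol of a difference compares with 5.4 kcal/mol for a reaction energy on its own: at least double; what is measured is the change of level, not the error of either level.

For this pair the rule is off by 0.4 kcal/mol, a miss within the 0.9 kcal/mol that covers eight pairs in ten; the ranking is the same both times: the cyanomethyl member lies lower at M06-2X/def2-TZVP and at ωB97M-V/def2-TZVP.

How often such an estimate holds was counted on some computed cases of the class; for further cases it may hold less often.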